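`N[C@H:6]([C:7](=O)O)[C@@H:2](O)[O:3]O`

Which bonds have to be made and broken among C2, O3, C6 and C7 in `N[C@H:6]([C:7](=O)O)[C@@H:2](O)[O:3]O>>N/[CH:6]=[CH:2]\O.O=[C:7](O)[O:3]O`? What changes in this step is this: a carbon-oxygen bond forms, a carbon-carbon bond breaks, a carbon-oxygen bond breaks and a carbon-carbon single bond becomes a double bond; the class of this step holds steps that start from one molecule, taken from two public data sets and computed anew, that share one pattern of such changes with it. For the class it counts which bonds change and which of them share an atom, nothing else in the molecule; no member has more than 10 non-hydrogen atoms.

What is the starting molecule? It is an open chain of three carbons, C7, C6 and C2 in that order. C7 is the carbon of a carboxylic acid group, bearing a carbonyl oxygen and a hydroxyl group. C6 is drawn as a stereocentre and bears an amino group and one hydrogen besides its two carbon neighbours. C2 is drawn as a stereocentre too: it bears a hydroxyl group and one hydrogen, and its bond to O3 ties it to a hydroperoxy group, with O3 as the inner oxygen.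

Which labelled atoms are involved in each change? C7-O3 forms, joining the acid carbon to the inner peroxy oxygen. C6-C7 breaks and C2-O3 breaks. C2-C6 rises to a double bond. At the saddle point, C2, O3, C7 and C6 form a ring of four atoms.

What is new in the products? The one chain has become two molecules. One is an enol: the new double bond joins C6, with its amino group and hydrogen, to C2, with its hydroxyl group and hydrogen, and the amino and hydroxyl groups are drawn on the same side. In the other, C7 bears a carbonyl oxygen, a hydroxyl group and the hydroperoxy group through O3.

In this class one molecule passes through the saddle point; its barriers here are measured from the minimum at the reactant end of the path, at B3LYP-D3(BJ)/def2-SVP, on that level's own geometries and harmonic frequencies, the gas ideal at 1 atm, 298.15 K. To the electronic barrier are added the changes in zero-point energy and thermal enthalpy and the entropy term, which is minus the temperature times the change in entropy. In free energy the barrier of this step reads 46.0 kcal/mol, in electronic energy 48.1 kcal/mol: they differ by the correction, -2.1 kcal/mol. The class is counted over 325 steps: their median correction is -2.8 kcal/mol, and four in five of them fall between -4.6 kcal/mol and -1.5 kcal/mol; the step told here lies inside that range. To estimate a further step of this class, take 2.8 kcal/mol off its electronic barrier and expect to be within 1.8 kcal/mol, as for at least four in five counted steps. 48.1 kcal/mol less 2.8 kcal/mol leaves 45.3 kcal/mol; computed: 46.0 kcal/mol; the gap, 0.7 kcal/mol, lies inside the margin.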